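`CC[C:1]1=[C:6](C)[N:2](C)[C:4](=[O:3])[C:7]1=O`

On seeing the structures, the forecaster judged that C4 and O3 would be the atoms to watch. The step as drawn is `CC[C:1]1=[C:6](C)[N:2](C)[C:4](=[O:3])[C:7]1=O>>CC[C:1](/[C:6](C)=[N:2]/C)=[C:7]=O.[C-:4]#[O+:3]`. As drawn, from left to right, this step is a loss of carbon monoxide from a pyrrole-2,3-dione to an imidoylketene.

What can be read off the drawing before any calculation? The reactant holds a five-membered ring. Its atoms run C1, C6, N2, C4, C7 and back to C1. C1 bears the ethyl group, C6 and N2 each bear a methyl group, O3 is double-bonded to C4, and C7 carries a second carbonyl oxygen. Two bonds break, N2-C4 and C4-C7, and C4 leaves with O3 as carbon monoxide. In the open chain, N2-C6 rises to a double bond, C7-C1 rises to a double bond and C1-C6 drops to a single bond, while in the departing fragment C4-O3 rises to a triple bond.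

The drawing leaves three things open: how long the two breaking bonds are at the saddle point, where that point sits on the path, and how high it stands. The forecaster reasoned that the link between two carbonyl carbons in C4-C7 would be weak. It expected the nitrogen lone pair to help that cleavage by pushing through C6 and C1. It argued that delocalisation of the same lone pair toward O3 would strengthen the amide bond N2-C4. It reasoned that the new imine double bond would need that lone pair as well. So the forecaster expected C4-C7 to stretch further than N2-C4 at the transition state. The forecaster reasoned that the ring would give up a stabilised amide, and it judged that this would cost energy. It concluded that the step would be uphill in electronic energy, and that this would put the transition state near the middle of the path. From this the forecaster inferred a height for the barrier.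

Is there a true saddle point to measure at all? The calculation locates one with a single imaginary frequency of 216i cm-1. How long is the amide link there? The path opens with N2-C4 measuring 1.39 Å at the reactant end of the path, and the saddle point has N2-C4 measuring 2.10 Å at the transition state. The forecast of 1.75 Å for N2-C4 is 0.35 Å shorter than the calculated value.

The other breaking bond needs the same check. It starts from C4-C7 measuring 1.57 Å at the reactant end of the path and arrives at C4-C7 measuring 2.36 Å at the transition state. The forecast of 2.15 Å for C4-C7 is 0.21 Å shorter than the calculated value.

How is the motion across the saddle shared out? N2-C4 makes up 41% of the stretching of the two breaking bonds in the imaginary mode, and C4-C7 makes up 59% of the stretching of the two breaking bonds in the imaginary mode.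

Distances alone leave the bonding unsettled, and a sceptic asks for a second measure. Here, by bond order is meant the Wiberg bond order in the IAO basis, by charge the IAO charge, at B3LYP-D3(BJ)/def2-SVP. The saddle point carries a bond order of 0.31 for N2-C4 at the transition state and a bond order of 0.19 for C4-C7. The bonds of the open chain show a bond order of 1.69 for N2-C6, a bond order of 1.51 for C7-C1 and a bond order of 1.13 for C1-C6. The departing fragment has a bond order of 2.32 for C4-O3. What of the charge on the carbon that leaves? The path begins with 0.37 e on C4 at the reactant end of the path and reaches 0.15 e on C4 at the transition state.

Does the change come in one piece or in parts? Along the path the bonds change in one stage. How far have the breaking bonds come at the saddle point? N2-C4 has made 74% of its change in bond order at the transition state, and C4-C7 has made 78% of its change in bond order. The two breaking bonds have made 76% of their change in bond order on average. The blind forecast that the transition state would be central does not hold: the transition state is late.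

That leaves the energy. What follows is electronic energy at ωB97M-V/def2-TZVP on geometries from B3LYP-D3(BJ)/def2-SVP in the gas phase wherever nothing else is named, with each barrier counted from the reactant at its lowest located minimum. The far end of the step comes with a reaction energy in electronic energy between the separate, relaxed molecules of the two sides at ωB97M-V/def2-TZVP//B3LYP-D3(BJ)/def2-SVP in the gas phase that comes to 33.2 kcal/mol. And the climb to the saddle point itself? The calculation gives a barrier of 48.7 kcal/mol in electronic energy above the reactant at its lowest located minimum at ωB97M-V/def2-TZVP//B3LYP-D3(BJ)/def2-SVP in the gas phase. The blind forecast of 38.0 kcal/mol for the barrier in electronic energy above the reactant at its lowest located minimum at ωB97M-V/def2-TZVP//B3LYP-D3(BJ)/def2-SVP in the gas phase lies 10.7 kcal/mol under the calculated value.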